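`C/[C:8](C1OCCO1)=[S+:5]\[O-:2].FC(F)[C:7]#[CH:4]`

A methyl group and a dioxolane ring sit on C8, which is double-bonded to S5, and S5 carries O2 in `C/[C:8](C1OCCO1)=[S+:5]\[O-:2]`. A difluoromethyl group sits on C7 of the alkyne `FC(F)[C:7]#[CH:4]`, and C4 bears a hydrogen. Drawn whole, the reaction is `C/[C:8](C1OCCO1)=[S+:5]\[O-:2].FC(F)[C:7]#[CH:4]>>C[C@@:8]1(C2OCCO2)[S:5][O:2][C:7](C(F)F)=[CH:4]1`.

What kind of step is this? The step drawn here, read from left to right, is a 1,3-dipolar cycloaddition of a sulfine (a thiocarbonyl oxide) to an alkyne.

Which bonds are involved? The product is `C[C@@:8]1(C2OCCO2)[S:5][O:2][C:7](C(F)F)=[CH:4]1`. C8-C4 and O2-C7 form, and a ring of five atoms closes. C8-S5 drops to a single bond, and C4-C7 drops to a double bond.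

How high should the climb be, judging by the structures alone? The forecaster reasoned that the difluoromethyl group would draw electron density from the alkyne. It thought this would make the alkyne a better partner for the oxygen end of the dipole. The forecaster thought the new bond at C8 would be costly for a carbon already carrying a methyl group and a dioxolane ring. The forecaster judged sulfines to be only moderately reactive dipoles. It concluded that the step should not be facile.

And how much energy should the step release? The forecaster reasoned that two strong sigma bonds would replace two weaker pi bonds. It expected the weak sulfur-oxygen single bond of the product to give back part of that gain. The forecaster assumed that the sulfine would also lose some conjugative stabilization. It concluded that the reaction should be clearly exothermic but not extreme.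

What does the calculation say about the climb? Energies are given in electronic energy at ωB97M-V/def2-TZVP//B3LYP-D3(BJ)/def2-SVP in the gas phase, unless something else is named, and a barrier is counted from the separated molecules. The saddle point stands at a barrier in electronic energy above the separated molecules at ωB97M-V/def2-TZVP//B3LYP-D3(BJ)/def2-SVP in the gas phase that comes to 20.2 kcal/mol. The blind forecast of 24.0 kcal/mol for the barrier in electronic energy above the separated molecules at ωB97M-V/def2-TZVP//B3LYP-D3(BJ)/def2-SVP in the gas phase lies 3.8 kcal/mol over the calculated value.

What do other levels give on the same geometries? The barrier in electronic energy above the separated molecules in the gas phase, always with the saddle point and the minima on both sides as optimised at B3LYP-D3(BJ)/def2-SVP, comes to 10.0 kcal/mol at B3LYP-D3(BJ)/def2-SVP, 12.6 kcal/mol at M06-2X/6-31G(d), 17.7 kcal/mol at ωB97X-D/6-311+G(d,p), 23.6 kcal/mol at ωB97X-D/def2-TZVP and 20.2 kcal/mol at ωB97M-V/def2-TZVP.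

How does each compare with the level of the geometry itself? Going from B3LYP-D3(BJ)/def2-SVP to M06-2X/6-31G(d)//B3LYP-D3(BJ)/def2-SVP, in electronic energy in the gas phase, raises the barrier, counted from the separated molecules, by 2.6 kcal/mol. Next, going from B3LYP-D3(BJ)/def2-SVP to ωB97X-D/6-311+G(d,p)//B3LYP-D3(BJ)/def2-SVP, in electronic energy in the gas phase, raises the barrier, counted from the separated molecules, by 7.7 kcal/mol. With the triple-zeta basis, going from B3LYP-D3(BJ)/def2-SVP to ωB97X-D/def2-TZVP//B3LYP-D3(BJ)/def2-SVP, in electronic energy in the gas phase, raises the barrier, counted from the separated molecules, by 13.6 kcal/mol.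

What does a continuum medium do to the barrier? Going from the gas phase to a conductor-like polarizable continuum model of acetonitrile at B3LYP-D3(BJ)/def2-SVP, in electronic energy, raises the barrier, counted from the separated molecules, by 3.6 kcal/mol, while going from the gas phase to the SMD (solvation model based on density) continuum model of acetonitrile at B3LYP-D3(BJ)/def2-SVP, in electronic energy, raises the barrier, counted from the separated molecules, by 2.7 kcal/mol. For the other medium, going from the gas phase to a conductor-like polarizable continuum model of toluene at B3LYP-D3(BJ)/def2-SVP, in electronic energy, raises the barrier, counted from the separated molecules, by 2.0 kcal/mol, while going from the gas phase to the SMD (solvation model based on density) continuum model of toluene at B3LYP-D3(BJ)/def2-SVP, in electronic energy, raises the barrier, counted from the separated molecules, by 1.6 kcal/mol.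

Where does the step lead? The path ends with a reaction energy in electronic energy between the minima at the two ends of the path at ωB97M-V/def2-TZVP//B3LYP-D3(BJ)/def2-SVP in the gas phase that comes to -49.2 kcal/mol. The geometry's own level gives a reaction energy in electronic energy between the minima at the two ends of the path at B3LYP-D3(BJ)/def2-SVP in the gas phase that comes to -56.8 kcal/mol. The step also has a reaction energy in electronic energy between the separate, relaxed molecules of the two sides at ωB97M-V/def2-TZVP//B3LYP-D3(BJ)/def2-SVP in the gas phase that comes to -56.2 kcal/mol. The blind forecast of -38.0 kcal/mol for the reaction energy in electronic energy between the separate, relaxed molecules of the two sides at ωB97M-V/def2-TZVP//B3LYP-D3(BJ)/def2-SVP in the gas phase lies 18.2 kcal/mol over the calculated value.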